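Can you walk me through what happens when this diazo compound meets this alkyne?

Gladly. We will take it slowly, and we begin at the reactant end of the path, with the whole change as drawn: `COC(=O)[C:8](C(C)=O)=[N+:7]=[N-:9].C[C:6]#[C:1]c1ncco1>>COC(=O)[C@:8]1(C(C)=O)[N:7]=[N:9][C:6](C)=[C:1]1c1ncco1`. As drawn, from left to right, this step is a 1,3-dipolar cycloaddition of a diazo compound to an alkyne.

Look at each partner in turn. The diazo compound is `COC(=O)[C:8](C(C)=O)=[N+:7]=[N-:9]`. Its C8 carries a methyl ester group and an acetyl group, and a chain of three atoms runs from it: C8 is double-bonded to N7, and N7 is double-bonded to N9. N7 bears the formal positive charge and N9 the formal negative one. The alkyne is `C[C:6]#[C:1]c1ncco1`. Its C6 carries a methyl group, its C1 carries a five-membered ring holding one nitrogen and one oxygen, and a triple bond joins C6 to C1.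

Now read the right-hand side, `COC(=O)[C@:8]1(C(C)=O)[N:7]=[N:9][C:6](C)=[C:1]1c1ncco1`. This molecule contains a new five-membered ring. Walk around it: C8 is bonded to N7, N7 to N9, N9 to C6, C6 to C1, and C1 back to C8. Two bonds form, C8-C1 and N9-C6. Compare the others with the left-hand side: C8-N7 is drawn double on the left and single on the right, and C1-C6 is drawn triple on the left and double on the right. C8 keeps its ester and acetyl groups, and it now has four single bonds.

Two conventions help us from here on. Energies are given in electronic energy at B3LYP-D3(BJ)/def2-SVP in the gas phase and a barrier is counted from the complex of the two partners, unless something else is named. The charges are IAO charges and the bond orders are of Wiberg's kind, in the IAO basis.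

Take the two pairs of atoms that must join, C8 with C1 and N9 with C6. How far apart do they stand at the start of the stretch in which the bonds change? The point at 1% of the stretch of the path in which the bonds change has an electronic energy at B3LYP-D3(BJ)/def2-SVP in the gas phase of 18.8 kcal/mol above the complex of the two partners, with 2.66 Å for C8-C1 (bond order 0.05), 2.46 Å for N9-C6 (0.07).

Where on the way does the transition state lie? The transition state comes at 37% of the stretch of the path in which the bonds change. How high is the climb to it? The calculation gives a barrier of 29.5 kcal/mol above the complex of the two partners, in electronic energy at B3LYP-D3(BJ)/def2-SVP in the gas phase. Alongside it stands a barrier of 32.3 kcal/mol above the complex of the two partners, in electronic energy at ωB97M-V/def2-TZVP//B3LYP-D3(BJ)/def2-SVP in the gas phase. How far have C8-C1 and N9-C6 come there, in bond order? The two forming bonds have made 31% of their change in bond order at the transition state, on average: by that measure (under 40% early, over 60% late) it is early; where it lies on the way, in per cent of the stretch, is another measure. The path runs in one stage.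

Now return to the two new bonds, C8-C1 and N9-C6. What lengths and bond orders have they reached at the close of that stretch? The point at 98% of the stretch of the path in which the bonds change has an electronic energy at B3LYP-D3(BJ)/def2-SVP in the gas phase of 10.7 kcal/mol below the complex of the two partners, with 1.57 Å for C8-C1 (bond order 0.93), 1.45 Å for N9-C6 (1.05). The point at 98% of that stretch is not the path's end: its energy stands 17.4 kcal/mol above the minimum at the product end of the path. The path has a -28.1 kcal/mol reaction energy between the minima at the two ends of the path, in electronic energy at B3LYP-D3(BJ)/def2-SVP in the gas phase.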